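Look at `C/[N:2]=[NH+:9]/[C:3](=C\[O-])[N:1]=[C:4]=O` with me and read off what sits where. C3 carries three things: the protonated nitrogen N9, the isocyanate nitrogen N1, and a double bond out to a carbon bearing a negatively charged oxygen. N9 is doubly bonded to N2, and N2 holds a methyl group. N1 is doubly bonded to C4, which in turn is doubly bonded to oxygen. What has to happen to reach `C[n:2]1[c:4](=O)[n:1][c:3](C=O)[nH:9]1`? One new bond, N2-C4, forms. Count the atoms it joins up: N2, C4, N1, C3, N9, so the product as drawn is a five-membered ring. In the same drawing the enolate end has turned into an aldehyde group on C3, and the formal charges are gone.

Where do the structures come from? The saddle point and the minima on both sides of it were optimised at B3LYP-D3(BJ)/def2-SVP, and every further level is a single point on those structures.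

Now the questions. How high is the climb to the saddle point of this ring closure? What does the answer look like when another level is put to work on the same structures? You need a convention for that, and here it is: what follows is electronic energy at B3LYP-D3(BJ)/def2-SVP in the gas phase wherever nothing else is named, with each barrier counted from the minimum at the reactant end of the path.

Take the shifts to begin with, in the order of the levels' names. Leaving the basis set as it is, set against B3LYP-D3(BJ)/def2-SVP, B3LYP/def2-SVP//B3LYP-D3(BJ)/def2-SVP moves the barrier, counted from the minimum at the reactant end of the path, by 0.5 kcal/mol, which counts as about the same, both in electronic energy in the gas phase. And with the next name on the list? There, set against B3LYP-D3(BJ)/def2-SVP, M06-2X/def2-TZVP//B3LYP-D3(BJ)/def2-SVP moves the barrier, counted from the minimum at the reactant end of the path, by 0.7 kcal/mol, which counts as about the same, both in electronic energy in the gas phase.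

Now you can take in the barriers themselves, in the same order with one further level at the end: keeping the structures of the saddle point and of the minima on both sides as B3LYP-D3(BJ)/def2-SVP gave them, the barrier in electronic energy above the minimum at the reactant end of the path in the gas phase is 2.8 kcal/mol at B3LYP-D3(BJ)/def2-SVP, 3.3 kcal/mol at B3LYP/def2-SVP, 3.5 kcal/mol at M06-2X/def2-TZVP and 1.8 kcal/mol at ωB97M-V/def2-TZVP.

What about the energy between the two ends of the path? At the geometry's own level, the ring closure comes with a -19.7 kcal/mol reaction energy in electronic energy between the minima at the two ends of the path at B3LYP-D3(BJ)/def2-SVP in the gas phase. Next in line, you find a -19.0 kcal/mol reaction energy in electronic energy between the minima at the two ends of the path at B3LYP/def2-SVP//B3LYP-D3(BJ)/def2-SVP in the gas phase. The third level returns a -25.8 kcal/mol reaction energy in electronic energy between the minima at the two ends of the path at M06-2X/def2-TZVP//B3LYP-D3(BJ)/def2-SVP in the gas phase. The fourth one assigns the step a -28.6 kcal/mol reaction energy in electronic energy between the minima at the two ends of the path at ωB97M-V/def2-TZVP//B3LYP-D3(BJ)/def2-SVP in the gas phase.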